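Reading `CC(C)/[CH:5]=[S+:7]/[O-:3].[CH2:2]=[CH2:8]>>CC(C)[C@@H:5]1[S:7][O:3][CH2:8][CH2:2]1` from the left, an isopropyl group and one hydrogen sit on C5, which is drawn doubly bonded to S7. S7 bears the formal positive charge, and O3, attached to S7 by a single bond, bears the formal negative charge. The other molecule is ethylene, with two hydrogens on C2, two hydrogens on C8 and no other group on either carbon. The step drawn here, read from left to right, is a 1,3-dipolar cycloaddition of a sulfine (a thiocarbonyl oxide) to an alkene.

The sulfine brings a chain of three atoms, C5, S7 and O3, and the atoms at its two ends take on new partners. S7, in the middle of the chain, takes on none. The ethylene brings two atoms, C2 and C8. C5, the carbon end of the chain, is joined to C2, and a new bond C5-C2 forms. O3, the oxygen end, is joined to C8, and a new bond O3-C8 forms. These are the two bonds that form, and no bond breaks in the drawing. C5-S7 drops to a single bond, and C2-C8 drops to a single bond. The isopropyl group is drawn the same on both sides of the arrow.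

The product holds a new five-membered ring of one sulfur, one oxygen and three carbons, closed by the two new bonds. Its sulfur and oxygen carry no formal charge, and C5, now bearing the isopropyl group, a hydrogen, S7 and C2, is a stereocentre as drawn.

Counted from the separated molecules: electronic energies, gas phase, geometries from B3LYP-D3(BJ)/def2-SVP throughout. The barrier of this step: 20.0 kcal/mol at M06-2X/def2-TZVP; 20.7 kcal/mol at ωB97M-V/def2-TZVP; the move, +0.7 kcal/mol. Its class, 423 steps computed alike, has a median of +0.3 kcal/mol for that change, with eight of ten from -0.3 kcal/mol to +0.8 kcal/mol: this step lies inside that span. Between M06-2X/def2-TZVP and ωB97M-V/def2-TZVP the class's median move is small, +0.3 kcal/mol: on a next step of this class computed alike it is the allowance that counts: 0.6 kcal/mol around the barrier at M06-2X/def2-TZVP with the median added, as in eight of ten or more of these steps. On this step itself 20.0 kcal/mol with the median added gives 20.3 kcal/mol, 0.4 kcal/mol from the 20.7 kcal/mol at ωB97M-V/def2-TZVP: within that allowance.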